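Look at which groups sit on and next to the reacting atoms in the reaction as drawn: `O=c1o[cH:8][c:6](C(F)(F)F)[cH:5][cH:2]1.O=[N+]([O-])c1ccc([C:9]#[CH:1])cc1>>O=C1O[C@H:8]2[C:6](C(F)(F)F)=[CH:5][C@@H:2]1[C:9](c1ccc([N+](=O)[O-])cc1)=[CH:1]2`. The step drawn here, read from left to right, is a Diels-Alder reaction of a 2-pyrone with an alkyne.

The pyrone is `O=c1[cH:2][cH:5][c:6](C(F)(F)F)[cH:8]o1`, a six-membered ring of five carbons and one oxygen, with a carbonyl carbon bonded to that oxygen and to C2. C2 carries a hydrogen and stands directly next to the carbonyl carbon. C8, at the other end of the reacting stretch, also carries a hydrogen and is bonded to the ring oxygen. Between these two atoms lie C5, with a hydrogen, and C6, which carries the trifluoromethyl group. That group therefore stands on the atom next to C8. The alkyne is `[CH:1]#[C:9]c1ccc([N+](=O)[O-])cc1`, with a terminal triple bond. Its C1 end carries a hydrogen, and C9 carries a benzene ring with a nitro group at the para position.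

Two bonds form in this step. C2-C9 joins the ring carbon beside the carbonyl to the aryl-bearing alkyne carbon, and C8-C1 joins the ring carbon beside the oxygen to the hydrogen-bearing alkyne carbon. Inside the pyrone, C2-C5 and C6-C8 each drop to a single bond, and C5-C6 rises to a double bond. The C9-C1 triple bond becomes a double bond.

What is new in the product is a six-membered ring of carbons, made up of C2, C5, C6, C8, C1 and C9. The old ester link of the pyrone, carbonyl carbon and ring oxygen, now forms a bridge across it from C2 to C8, and each of these two bridgehead carbons bears one hydrogen.

Counted from the separated molecules: electronic energies, gas phase, geometries from B3LYP-D3(BJ)/def2-SVP throughout. This step's barrier reads 25.8 kcal/mol at B3LYP/def2-SVP and 15.9 kcal/mol at B3LYP-D3(BJ)/def2-SVP, a move by -9.9 kcal/mol. The 77 steps of its class computed alike show -10.0 kcal/mol in the median for that change, eight of ten between -11.0 kcal/mol and -8.9 kcal/mol: this step lies inside that span. What to allow for on a next step of this class computed alike: 1.1 kcal/mol around the barrier at B3LYP/def2-SVP with the class's median added, as in eight of ten or more of these steps. This step's own sum, 15.8 kcal/mol, misses its barrier at B3LYP-D3(BJ)/def2-SVP by 0.1 kcal/mol: within the allowance; with nothing added the two barriers lie 9.9 kcal/mol apart; this step is itself among the 77 steps counted.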